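The reaction `COC(=O)[N:6]=[N+:4]=[N-:7].COCC[C:3]#[CH:2]>>COCC[c:3]1[n:6](C(=O)OC)[n:4][n:7][cH:2]1` requires two new bonds, N6-C3 and N7-C2, and no drawn bond breaks outright. As drawn, from left to right, this step is a 1,3-dipolar cycloaddition of an azide to an alkyne. The azide `COC(=O)[N:6]=[N+:4]=[N-:7]` is a chain of three nitrogens, N6, N4 and N7, with a formal positive charge on the middle atom N4 and a formal negative charge on the terminal atom N7. N6 carries a methoxycarbonyl group, its carbonyl carbon bonded directly to that nitrogen. The alkyne `[CH:2]#[C:3]CCOC` has its triple bond between C2 and C3. C2 is the terminal carbon and bears a hydrogen, while C3 bears a two-carbon chain ending in a methyl ether oxygen. In the product `COCC[c:3]1[cH:2][n:7][n:4][n:6]1C(=O)OC`, the atoms N6, N4, N7, C2 and C3 make up a five-membered ring of three nitrogens and two carbons, and these ring atoms carry no formal charge. The methoxycarbonyl group on N6 and the ether chain on C3 stand on neighbouring ring atoms, and the hydrogen-bearing C2 is the ring neighbour of N7. The geometries are those optimised in the gas phase, and a solvent model enters by single-point energies on them; a barrier is counted from the separated molecules; the level is B3LYP-D3(BJ)/def2-SVP throughout, and the kind of energy is electronic. This step's barrier stands at 12.1 kcal/mol in the gas phase and at 14.9 kcal/mol in a conductor-like polarizable continuum model of acetonitrile, a shift of +2.8 kcal/mol with the change of medium. In the class as counted, 486 steps, the shifts centre on a median of +2.0 kcal/mol, with eight of ten inside +1.0 kcal/mol to +3.1 kcal/mol; this step, itself counted, lies within that span. When a further step of the class is taken up, the barrier in the gas phase plus 2.0 kcal/mol serves as the estimate of the one in the conductor-like model of acetonitrile, the margin being 1.1 kcal/mol, the farthest that the span runs from its median; no error of a continuum model is in that margin, only the spread of the shift; more than half of the median shift is margin here (1.1 kcal/mol of 2.0 kcal/mol): the direction carries to a further step, the size much less so. On the present step 12.1 kcal/mol plus 2.0 kcal/mol comes out at 14.1 kcal/mol; in the conductor-like model of acetonitrile the calculation finds 14.9 kcal/mol; the two lie 0.8 kcal/mol apart, inside the margin; with nothing added the gap would be 2.8 kcal/mol. This step's gas-phase barrier is better taken from ωB97M-V/def2-TZVP, which on the same geometries gives 19.8 kcal/mol.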